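In `CC[C:8]([N-:1][N+:6]#[C:2]C)=[C:7](C)[CH3:9]>>CC/[C:8](=[N:1]/[N:6]=[CH:2]/C)[C:7](C)=[CH2:9]` the bonds to be made and broken are H9-C2, which forms, and H9-C9, which breaks. As drawn, from left to right, this step is a [1,6] shift of hydrogen from a methyl group, cis to the dipole on the far carbon of the vinyl group, to the nitrile carbon of an N-vinyl nitrile imine, giving an azine. This shift is one of two rival steps of this nitrile imine, and this calculation does not show it to beat the other, ring closure to a 4H-pyrazole.

What is the reactant? It is a molecule with two formal charges: N1 is negative and N6 is positive. N6 is joined to N1 by a single bond and to C2 by a triple bond. C2 bears a methyl group and holds no hydrogen. N1 is joined to C8, which bears an ethyl group and is double-bonded to C7. C7 bears two methyl groups, and the carbon of one of them is C9, which holds three hydrogens, H9 among them.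

What is the product? It is an azine with no formal charges. C2 holds the former H9 beside its methyl group. C9 is a methylene end with two hydrogens, attached to C7, which bears the other methyl group.

What happens between the heavy atoms? C9-C7 rises to a double bond. C8-N1 rises to a double bond. C7-C8 drops to a single bond. N6-C2 is a triple bond in the reactant and a double bond in the product.

The two levels differ in how the energy is computed, not in the structures: the geometries are those of B3LYP-D3(BJ)/def2-SVP; by reaction energy is meant the difference between the reactant and the product, each at its lowest located minimum; the energies are electronic, in the gas phase. This step's reaction energy reads -23.6 kcal/mol at M06-2X/def2-TZVP and -27.3 kcal/mol at ωB97M-V/def2-TZVP, a shift of -3.7 kcal/mol. For this class (99 counted steps), the shift has a median of -3.7 kcal/mol, eight of ten from -5.1 kcal/mol to -2.9 kcal/mol; not among those counted, this step lies inside that span. For a further step in this class, the reaction energy at ωB97M-V/def2-TZVP is estimated as the one at M06-2X/def2-TZVP less 3.7 kcal/mol, give or take 1.4 kcal/mol, that span's farthest reach from its median; the margin tells how well the one level can stand in for the other in this class, not how accurate either is. On this step -23.6 kcal/mol less 3.7 kcal/mol gives -27.3 kcal/mol, which is the value computed at ωB97M-V/def2-TZVP to the tenth; taken over unchanged, the value at M06-2X/def2-TZVP would lie 3.7 kcal/mol from the one at ωB97M-V/def2-TZVP.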